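`[H]/N=C(/C)[N:8](C)[O:3][CH3:4]`

What does a change of calculation do to the barrier of this step, and how much should I allow for on a next step of its kind?

Look at the groups on the reacting atoms as drawn: a methyl group on O3, and on N8 a methyl group of its own and an amidine carbon, in `[H]/N=C(/C)[N:8](C)[O:3][CH3:4]>>[H]/N=C(/C)[N+:8](C)([O-:3])[CH3:4]`. The steps classed with this one are steps that start from one molecule, taken from two public data sets and computed anew; they share one pattern of bonds with it: a carbon-nitrogen bond forms and a carbon-oxygen bond breaks. In the steps of one class the same bonds change and the same ones share an atom; the members have at most 10 non-hydrogen atoms.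

The reactant is a neutral amidine whose nitrogen N8 bears a methoxy group. C4 is the methyl carbon of that methoxy group: it carries three hydrogens, and O3 is its one neighbour among the heavy atoms. O3 has two neighbours, C4 and N8. N8 has three: O3, its methyl carbon and the amidine carbon. The amidine carbon also bears a methyl group and a double bond to a nitrogen that carries one hydrogen. In this step C4-O3 breaks and C4-N8 forms. The new bond joins C4 to the atom next to O3. In the product N8 bears two methyl groups and a formal positive charge, and O3, with N8 as its one neighbour, bears a formal negative charge.

Barriers from the minimum at the reactant end of the path, in electronic energy, in the gas phase, on geometries optimised at B3LYP-D3(BJ)/def2-SVP. -1.0 kcal/mol: by so much this step's barrier moves from B3LYP/def2-SVP, 78.5 kcal/mol, to B3LYP-D3(BJ)/def2-SVP, 77.5 kcal/mol. For that change the class's median is -0.8 kcal/mol over 120 steps computed alike; eight of ten lie between -1.8 kcal/mol and -0.2 kcal/mol; this step lies inside that span. Here the allowance outweighs the class's median move, -0.8 kcal/mol; the barrier at B3LYP-D3(BJ)/def2-SVP of a next step computed alike is estimated by its barrier at B3LYP/def2-SVP with the class's median added, give or take 1.0 kcal/mol: the sum lay that near in eight of ten or more of the steps counted. This step's own barriers, 78.5 kcal/mol at B3LYP/def2-SVP and 77.5 kcal/mol at B3LYP-D3(BJ)/def2-SVP, differ by 1.0 kcal/mol; the sum with the median, 77.7 kcal/mol, is 0.2 kcal/mol off, within the allowance. This step is one of the 120 steps counted.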